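You asked: when someone quotes the barrier of this step, what exactly is that number?

Start with the step as drawn: `CO/[CH:6]=[CH:2]/[CH:4]=[CH2:5].O=C[C:3](Cl)=[CH2:8]>>CO[C@@H:6]1[CH:2]=[CH:4][CH2:5][CH2:8][C@:3]1(Cl)C=O`. C6 carries the methoxy group and begins the chain C6, C2, C4, C5, which ends in a methylene end at C5. In the other molecule, C3 carries the chlorine and the formyl group, and C8 is the methylene end. Two bonds form, C5-C8 and C6-C3. C2-C6, C5-C4 and C8-C3 each drop to a single bond, and C4-C2 rises to a double bond. The product holds a ring of six atoms: C6, C2, C4, C5, C8 and C3. As drawn, from left to right, this step is a Diels-Alder reaction.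

The forecaster reasoned that the methoxy group on C6 would push electron density into the diene and raise its highest occupied orbital. It reasoned that the formyl group and the chlorine on C3 would lower the lowest unoccupied orbital of the dienophile, so the barrier should sit below that of the parent pair. The forecaster thought that the methoxy group and the chlorine on neighbouring carbons would cost something at the C6-C3 contact, and that the quaternary C3 would keep the barrier from dropping as far as for a simpler dienophile. The forecaster reasoned that trading two pi bonds for two sigma bonds would release energy. It expected the quaternary centre and the lost conjugation of the carbonyl to reduce that release against the parent case.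

For what comes next, unless something else is named, barriers are counted from the separated molecules and given in electronic energy, in the gas phase, at ωB97M-V/def2-TZVP//B3LYP-D3(BJ)/def2-SVP. The calculation gives a barrier of 12.7 kcal/mol at ωB97M-V/def2-TZVP//B3LYP-D3(BJ)/def2-SVP in the gas phase, in electronic energy, above the separated molecules. The blind forecast of 16.5 kcal/mol for the barrier in electronic energy above the separated molecules at ωB97M-V/def2-TZVP//B3LYP-D3(BJ)/def2-SVP in the gas phase lies 3.8 kcal/mol over the calculated value.

Now move through the kinds of energy, one at a time. The next rung is a barrier of 14.7 kcal/mol at ωB97M-V/def2-TZVP//B3LYP-D3(BJ)/def2-SVP in the gas phase, in electronic energy with zero-point energy, above the separated molecules. The enthalpy of activation is the difference in enthalpy between the saddle point and the starting molecules, with zero-point and thermal energy included. This saddle point has a barrier of 14.0 kcal/mol at ωB97M-V/def2-TZVP//B3LYP-D3(BJ)/def2-SVP in the gas phase, in enthalpy, above the separated molecules. The harmonic treatment yields a barrier of 27.9 kcal/mol at ωB97M-V/def2-TZVP//B3LYP-D3(BJ)/def2-SVP in the gas phase, in free energy (harmonic, 1 atm), above the separated molecules. Treating the low modes after Grimme yields a barrier of 28.5 kcal/mol at ωB97M-V/def2-TZVP//B3LYP-D3(BJ)/def2-SVP in the gas phase, in free energy (low modes after Grimme, 1 atm), above the separated molecules. Moving to the other standard state, the harmonic treatment gives a barrier of 26.0 kcal/mol at ωB97M-V/def2-TZVP//B3LYP-D3(BJ)/def2-SVP in the gas phase, in free energy (harmonic, 1 M), above the separated molecules. With the low modes after Grimme, that standard state gives a barrier of 26.6 kcal/mol at ωB97M-V/def2-TZVP//B3LYP-D3(BJ)/def2-SVP in the gas phase, in free energy (low modes after Grimme, 1 M), above the separated molecules.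

Now keep the structures and change only the method. One set of structures, the saddle point and the minima on both sides as optimised at B3LYP-D3(BJ)/def2-SVP, gives a barrier in electronic energy above the separated molecules in the gas phase of 4.1 kcal/mol at B3LYP-D3(BJ)/def2-SVP, 14.1 kcal/mol at B3LYP/6-31G(d), 10.6 kcal/mol at ωB97X-D/6-311+G(d,p), 8.9 kcal/mol at ωB97X-D/def2-SVP and 12.7 kcal/mol at ωB97M-V/def2-TZVP. Set against the optimisation's own number, from B3LYP-D3(BJ)/def2-SVP to B3LYP/6-31G(d)//B3LYP-D3(BJ)/def2-SVP the barrier, counted from the separated molecules, rises by 10.0 kcal/mol; both barriers are in electronic energy in the gas phase. Likewise, from B3LYP-D3(BJ)/def2-SVP to ωB97X-D/6-311+G(d,p)//B3LYP-D3(BJ)/def2-SVP the barrier, counted from the separated molecules, rises by 6.5 kcal/mol; both barriers are in electronic energy in the gas phase. In the same way, from B3LYP-D3(BJ)/def2-SVP to ωB97X-D/def2-SVP//B3LYP-D3(BJ)/def2-SVP the barrier, counted from the separated molecules, rises by 4.8 kcal/mol; both barriers are in electronic energy in the gas phase.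

Last comes the place where the step leads. The step has a reaction energy of -43.4 kcal/mol at ωB97M-V/def2-TZVP//B3LYP-D3(BJ)/def2-SVP in the gas phase, in electronic energy, between the separate, relaxed molecules of the two sides. The path has a reaction energy of -39.4 kcal/mol at ωB97M-V/def2-TZVP//B3LYP-D3(BJ)/def2-SVP in the gas phase, in electronic energy, between the minima at the two ends of the path. It also has a reaction energy of -35.0 kcal/mol at B3LYP-D3(BJ)/def2-SVP in the gas phase, in electronic energy, between the minima at the two ends of the path. The blind forecast of -35.0 kcal/mol for the reaction energy in electronic energy between the separate, relaxed molecules of the two sides at ωB97M-V/def2-TZVP//B3LYP-D3(BJ)/def2-SVP in the gas phase lies 8.4 kcal/mol over the calculated value.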